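What can be read off before anything is computed? One molecule is `[CH:5]#[N+:6][CH2-:7]`. C5 carries one hydrogen and is triple-bonded to N6, which bears the formal positive charge, and N6 is joined to C7, a methylene end with the formal negative charge. The other molecule is `C[C:9](C)=[CH:3]C1CC1`. C9 carries two methyl groups, C3 carries one hydrogen and a cyclopropyl ring, and a double bond joins the two.

Which bonds have to form? Each end of the three-atom chain must find one alkene carbon, and there are two ways to pair them. Path 1 is `[CH:5]#[N+:6][CH2-:7].C[C:9](C)=[CH:3]C1CC1>>C[C:9]1(C)[CH:5]=[N:6][CH2:7][C@@H:3]1C1CC1`, in which C5-C9 and C7-C3 form. Path 2 is `[CH:5]#[N+:6][CH2-:7].C[C:9](C)=[CH:3]C1CC1>>C[C:9]1(C)[CH2:7][N:6]=[CH:5][C@@H:3]1C1CC1`, in which C5-C3 and C7-C9 form. On either path C9-C3 drops to a single bond, and C5-N6 drops from a triple to a double bond. Both products, `CC1(C)C=NC[C@@H]1C1CC1` and `CC1(C)CN=C[C@@H]1C1CC1`, hold a five-membered ring with one nitrogen in it.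

What would one expect from these structures alone? The forecaster reasoned that C5 would be the electrophilic end of the dipole and C7 the nucleophilic end, which is probably mistaken, since the nucleophilic end of a simple nitrile ylide is usually the nitrile carbon, here C5. It reasoned that the alkene would serve as the donor partner, with C3 as its nucleophilic terminus. It thought that bonding C5 to C3 would leave developing positive character on C9, where two methyl groups should stabilize it. The forecaster argued that path 1 would reverse these roles and would put the more developed bond on the doubly methylated C9. The forecaster expected that path 2 would have the lower barrier. What follows is electronic energy at ωB97M-V/def2-TZVP on geometries from B3LYP-D3(BJ)/def2-SVP in the gas phase, with each barrier counted from the separated molecules, wherever nothing else is named. The blind forecast that path 2 would have the lower barrier does not hold: the barrier in electronic energy above the separated molecules at ωB97M-V/def2-TZVP//B3LYP-D3(BJ)/def2-SVP in the gas phase on path 2, 12.2 kcal/mol, and that on path 1, 11.4 kcal/mol, are about the same.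

The next thing to know is the shape of each saddle point. How far apart do the reacting carbons stand on path 1? The optimised structure has C5-C9 at 2.40 Å and C7-C3 at 2.45 Å at the transition state of path 1. Path 2 has C5-C3 at 2.41 Å and C7-C9 at 2.44 Å at the transition state of path 2.

A length leaves open how much bonding has developed, and that needs a second measure. By bond order is meant the Wiberg bond order in the IAO basis, at B3LYP-D3(BJ)/def2-SVP. C5-C9 stands at 25% of its change in bond order at the transition state of path 1, and C7-C3 stands at 25% of its change in bond order. C5-C3 stands at 25% of its change in bond order at the transition state of path 2, and C7-C9 stands at 25% of its change in bond order.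

Does either new bond run in front of its partner? C7-C3 and C5-C9 are about equally far along at the transition state of path 1. At the transition state of path 2, C7-C9 and C5-C3 are about equally far along. And where on the reaction path do the saddle points stand? The transition state is early in both paths.

What separates the two barriers? The barrier in electronic energy above the separated molecules at ωB97M-V/def2-TZVP//B3LYP-D3(BJ)/def2-SVP in the gas phase of path 1 and that of path 2 lie 0.8 kcal/mol apart, which counts as about the same. Path 1 and path 2 lie too close to name a winner.

Can the geometries still tell the paths apart? Within path 1, C7-C3 at the transition state of path 1, 2.45 Å, is longer than C5-C9, 2.40 Å. Within path 2, C5-C3 at the transition state of path 2, 2.41 Å, and C7-C9, 2.44 Å, are about the same.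

What about the two products, measured against the same starting molecules? The reaction energy in electronic energy between the separate, relaxed molecules of the two sides at ωB97M-V/def2-TZVP//B3LYP-D3(BJ)/def2-SVP in the gas phase on path 2, -74.3 kcal/mol, and that on path 1, -74.4 kcal/mol, are about the same.

One check remains: what does the method that supplied the geometries give for the barriers? The barrier in electronic energy above the separated molecules at B3LYP-D3(BJ)/def2-SVP in the gas phase on path 2, 9.6 kcal/mol, and that on path 1, 8.9 kcal/mol, are about the same.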